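Let us start with what sits where on the board. In the six-membered ring of `C[c:1]1[n:3][n:2][cH:8][n:6][n:7]1`, C1 carries a methyl group and C8 carries a hydrogen. Each of these two carbons has nitrogen on both sides: N3 and N7 flank C1, and N2 and N6 flank C8. In `COC(=O)[C:10](SC)=[CH2:11]`, the inner alkene carbon C10 carries the ester group and the methylthio group, and C11 is a methylene end. We write the whole step as `C[c:1]1[n:3][n:2][cH:8][n:6][n:7]1.COC(=O)[C:10](SC)=[CH2:11]>>COC(=O)[C@@:10]1(SC)[C@@H:8]2[N:2]=[N:3][C@@:1](C)([N:7]=[N:6]2)[CH2:11]1`.

The step drawn here, read from left to right, is a Diels-Alder reaction of an azine with an alkene.

We read off that two bonds form, C1-C11 and C8-C10. C11-C10 drops to a single bond, and N3-N2 and N7-N6 each rise to a double bond.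

What should we look for along the path? The forecaster reasoned that the methylthio group on C10 would push electron density onto C11 and make C11 the nucleophilic end. It reasoned that C10 could hold positive character while the C8-C10 bond waited. It expected C1-C11 to form earlier along the path, with C8-C10 lagging but forming in the same stage. The path should then run through a single saddle. The forecaster expected the transition state to sit midway between the complex and the product, because the ring should give up some of its stabilization first. It expected the methyl group on the ring and the load of substituents on C10 to raise the barrier somewhat.

Now we walk the path from the reactant end. What follows is electronic energy at B3LYP-D3(BJ)/def2-SVP in the gas phase wherever nothing else is named, with each barrier counted from the complex of the two partners. By bond order is meant the Wiberg bond order in the IAO basis.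

The pair to watch is C1-C11 and C8-C10: at 3% of the stretch of the path in which the bonds change the electronic energy at B3LYP-D3(BJ)/def2-SVP in the gas phase is 10.0 kcal/mol above the complex of the two partners, with C1-C11 at 2.53 Å (bond order 0.07), C8-C10 at 2.73 Å (0.04).

How high is the summit? The calculation gives a barrier of 24.0 kcal/mol in electronic energy above the complex of the two partners at ωB97M-V/def2-TZVP//B3LYP-D3(BJ)/def2-SVP in the gas phase. The path itself carries a barrier of 22.6 kcal/mol in electronic energy above the complex of the two partners at B3LYP-D3(BJ)/def2-SVP in the gas phase. The blind forecast of 19.0 kcal/mol for the barrier in electronic energy above the complex of the two partners at B3LYP-D3(BJ)/def2-SVP in the gas phase was 3.6 kcal/mol too low.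

Where does the transition state lie? The transition state comes at 49% of the stretch of the path in which the bonds change. The blind forecast that the transition state would be central does not hold: judged by how far the bond changes have come, the transition state is early.

Do C1-C11 and C8-C10 change together or one after the other? C1-C11 is half changed at 48% of the stretch of the path in which the bonds change. C8-C10 is half changed at 68% of that stretch. C1-C11 is further along than C8-C10 at the transition state. On the sequence of the two bonds, the blind forecast that C1-C11 would change before C8-C10 along the path has the numbers leaning its way: they put C1-C11 ahead, though not by enough on every measure for a firm call.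

How many stages does the path have? The forecast that the path would run in one stage holds: the path has a single stage.

Then C1-C11 and C8-C10 once more: at 97% of the stretch of the path in which the bonds change the electronic energy at B3LYP-D3(BJ)/def2-SVP in the gas phase is 2.0 kcal/mol above the complex of the two partners, with C1-C11 at 1.58 Å (bond order 0.91), C8-C10 at 1.74 Å (0.81).

At 97% of that stretch the path is not yet at its end: the energy there lies 6.8 kcal/mol above the minimum at the product end of the path. The calculation gives a -4.8 kcal/mol reaction energy in electronic energy between the minima at the two ends of the path at B3LYP-D3(BJ)/def2-SVP in the gas phase. For steps of this kind the more reliable ωB97M-V/def2-TZVP puts the reaction energy about 6 kcal/mol lower than B3LYP-D3(BJ)/def2-SVP does, which would make it about -11 kcal/mol for this step.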